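Exam question: trace the reaction `C=C[N:9]=[N+:5]=[N-:7].CN(C)/[CH:4]=[CH:6]/C#N>>C=C[N:9]1[N:5]=[N:7][C@H:6](C#N)[C@H:4]1N(C)C` from its reactant end to its product end, naming the bonds that change and the height of the barrier.

The ring in which the bonds change has five atoms: N9, N5 and N7 of the azide, C6 and C4 of the alkene. In `C=C[N:9]=[N+:5]=[N-:7]` the three nitrogens form a chain: N9 carries the vinyl group, N5 in the middle bears the formal positive charge and the terminal N7 bears the formal negative charge. In `CN(C)/[CH:4]=[CH:6]/C#N` C4 and C6 are joined by a double bond; C4 carries the dimethylamino group and C6 the cyano group. Each end of the nitrogen chain is paired with one alkene carbon in the product `C=C[N:9]1[N:5]=[N:7][C@H:6](C#N)[C@H:4]1N(C)C`: N9 is bonded to C4, and N7 to C6. Two bonds form, N9-C4 and N7-C6. C4-C6 drops to a single bond, and N9-N5 drops to a single bond as well. N5 bonds to neither carbon in the product; it stands between N9 and N7 in the ring. C4 and C6 each keep one hydrogen, and both are stereocentres as drawn.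

The step drawn here, read from left to right, is a 1,3-dipolar cycloaddition of an azide to an alkene.

Two conventions are needed before the path can be read. What follows is electronic energy at B3LYP-D3(BJ)/def2-SVP in the gas phase, with each barrier counted from the complex of the two partners, wherever nothing else is named. By bond order is meant the Wiberg bond order in the IAO basis, by charge the IAO charge.

The pairs to watch along the path are N9 with C4 and N7 with C6. 24% of the way along the stretch of the path in which the bonds change, the electronic energy at B3LYP-D3(BJ)/def2-SVP in the gas phase lies 16.9 kcal/mol above the complex of the two partners; N9-C4 measures 2.39 Å (bond order 0.13), N7-C6 measures 2.26 Å (0.22).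

Where does the transition state lie? The transition state comes at 44% of the stretch of the path in which the bonds change, and judged by how far the bond changes have come, the transition state is early.

How high is it? The calculation gives a 20.1 kcal/mol barrier at B3LYP-D3(BJ)/def2-SVP in the gas phase, in electronic energy, above the complex of the two partners. Right beside it stands a 23.9 kcal/mol barrier at ωB97M-V/def2-TZVP//B3LYP-D3(BJ)/def2-SVP in the gas phase, in electronic energy, above the complex of the two partners.

Which of the two new bonds has come further there? At the transition state, N7-C6 is further along than N9-C4.

Do the two bonds change together or one after the other? Along the path N9-C4 lags behind N7-C6. In terms of progress, N7-C6 reaches half of its change at 44% of the stretch of the path in which the bonds change, and N9-C4 reaches half of its change at 66% of that stretch. The path has a single stage.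

Then the atoms to look at are again N9, C4, N7 and C6. 76% of the way along the stretch of the path in which the bonds change, the electronic energy at B3LYP-D3(BJ)/def2-SVP in the gas phase lies 10.6 kcal/mol above the complex of the two partners; N9-C4 measures 1.92 Å (bond order 0.56), N7-C6 measures 1.56 Å (0.89).

The path goes on beyond the point at 76% of that stretch: the energy there is still 17.4 kcal/mol above the minimum at the product end of the path. The calculation finds a reaction energy of -6.8 kcal/mol at B3LYP-D3(BJ)/def2-SVP in the gas phase, in electronic energy, between the minima at the two ends of the path.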